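`Cc1nc(N)n[c:4]([O-:6])c1N1CCN(c2ccc(C#N)cc2)CC1.C=C[CH2:1][Br:5]`

Here are the bonds you have to make and break, O6-C1 and C1-Br5, in the reaction as drawn: `Cc1nc(N)n[c:4]([O-:6])c1N1CCN(c2ccc(C#N)cc2)CC1.C=C[CH2:1][Br:5]>>C=C[CH2:1][O:6][c:4]1nc(N)nc(C)c1N1CCN(c2ccc(C#N)cc2)CC1.[Br-:5]`. O6-C1 forms and C1-Br5 breaks. What does each partner bring? The substrate carries the negative formal charge on O6, which is bonded to the ring carbon C4. The allyl bromide brings its methylene carbon C1, bonded to Br5 and to the vinyl group. In the products, O6 is bonded to both C4 and C1, and Br5 stands alone as bromide with the negative formal charge. The methyl, amino and cyano groups appear on both sides as drawn. As drawn, the step is a displacement of halide from an alkyl halide by an aryloxide. OrbMol v2, a neural network potential, gave the structures and energies.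

Two questions are now open. How high is the saddle point between these two sides? And is that height one number or several? For a height you need a common footing: all is gas phase and electronic energy, with the separated molecules as the zero, unless said otherwise.

Take the bare electronic energy. In the calculation, the step has a 2.5 kcal/mol barrier in electronic energy. Only one starting conformer was followed. Is that the number to quote? Look now at free energy, the next kind the calculation offers. For the same saddle point you get a 15.4 kcal/mol barrier in free energy (Grimme, 1 atm). Put side by side, free energy (Grimme, 1 atm) in place of electronic energy raises the barrier by 12.9 kcal/mol.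

There is one more choice inside free energy: what is a standard state? A standard state is the agreed concentration of each dissolved species, or pressure of each gas, at which a free energy is quoted. Now quote the saddle point on a concentration basis, and you have a 13.5 kcal/mol barrier in free energy (Grimme, 1 M). Free energy (low modes after Grimme, 1 M) in place of electronic energy raises the barrier by 11.0 kcal/mol. The potential was fitted to ωB97M-V/def2-TZVPD.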